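Begin with what the drawing settles, and grant nothing else. Both molecules are three-membered rings of one carbon and two nitrogens: `CCOC1(COC(C)=O)N=N1` for the acetoxy member and `CCOC1(CCOC)N=N1` for the methoxymethyl member. The acetoxy member's step, with labels, is `CC[O:6][C@:3]1(COC(C)=O)[N:5]=[N:7]1>>CC[O:6][C:3]COC(C)=O.[N:5]#[N:7]`, and the methoxymethyl member's is `CC[O:6][C@@:3]1(CCOC)[N:5]=[N:7]1>>CC[O:6][C:3]CCOC.[N:5]#[N:7]`. In each, C3 carries an ethoxy group through O6 and also a methylene carbon, while C3-N5 and C3-N7 break in the same step and N5 and N7 leave as dinitrogen. That methylene carbon is common to both members. What differs hangs on it: an acetoxy group in one member, a methoxymethyl group in the other. The varied group therefore stands on the carbon next to C3, on neither breaking bond.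

Two things are open. Does a group at that distance reach the barrier at all? And does anything at the reacting atoms differ?

Before any energy is read, the terms: unless the sentence names something else, read every energy as electronic energy at ωB97M-V/def2-TZVP on geometries from B3LYP-D3(BJ)/def2-SVP in the gas phase and every barrier as measured from the reactant at its lowest located minimum. In the calculation, going from the methoxymethyl member to the acetoxy member lowers the barrier in electronic energy above the reactant at its lowest located minimum at ωB97M-V/def2-TZVP//B3LYP-D3(BJ)/def2-SVP in the gas phase by 2.9 kcal/mol, from 31.8 kcal/mol to 28.9 kcal/mol.

A barrier is one number per member, and each transition state has to be examined in its own right. For what comes next, bond orders are Wiberg bond orders in the IAO basis and charges are IAO charges, at B3LYP-D3(BJ)/def2-SVP. Where on the path does each member stand? The transition state is early in both members.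

The bonds to ask about are C3-N5 and C3-N7, which meet at the atom beside the change. How far have they come, what charge sits on their atoms, and how evenly do they go? The two members are about the same in the mean share of their change in bond order that the two breaking bonds have made, the charge on C3, the charge on N7 and the synchronicity, all at the transition state.

What of the atom left off that list, N5? The charge on N5 at the transition state of the acetoxy member, -0.11 e, is more positive than that at the transition state of the methoxymethyl member, -0.15 e.

Where does each step end, with the ring gone and dinitrogen separated? The acetoxy member has a reaction energy for the acetoxy member of 0.5 kcal/mol in electronic energy between the separate, relaxed molecules of the two sides at ωB97M-V/def2-TZVP//B3LYP-D3(BJ)/def2-SVP in the gas phase. The methoxymethyl member has a reaction energy for the methoxymethyl member of -0.5 kcal/mol in electronic energy between the separate, relaxed molecules of the two sides at ωB97M-V/def2-TZVP//B3LYP-D3(BJ)/def2-SVP in the gas phase.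

How far does the barrier gap hang on the method? A sceptic has a second pair of barriers to weigh: the barrier in electronic energy above the reactant at its lowest located minimum at B3LYP-D3(BJ)/def2-SVP in the gas phase for the methoxymethyl member, 28.7 kcal/mol, is higher than that for the acetoxy member, 25.9 kcal/mol.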